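`CCOC(=O)CC[C@H:1]([CH3:9])[O:3][C:6](SC)=[S:5]`

C1 bears O3, a hydrogen, the methyl carbon C9 and a chain of two methylene groups that ends in an ethyl ester group. O3 links C1 to C6, and C6 carries the thiocarbonyl sulfur S5 and a methylthio group. H9 is one of the three hydrogens on C9. The step as drawn is `CCOC(=O)CC[C@H:1]([CH3:9])[O:3][C:6](SC)=[S:5]>>CCOC(=O)CC[CH:1]=[CH2:9].CS[C:6](=[O:3])[SH:5]`.

The step drawn here, read from left to right, is a Chugaev elimination.

Reading the two sides, H9 passes from C9 to S5. The new bond H9-S5 forms, and H9-C9 and C1-O3 break. C9-C1 rises to a double bond, O3-C6 rises to a double bond and C6-S5 drops to a single bond. C1, O3, C6, S5, H9 and C9 make up a ring of six atoms at the transition state.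

From the structures one would expect the polar part of the motion to run ahead. The forecaster reasoned that C1-O3 should stretch and C1 should gain cationic character before H9 moved appreciably. The sulfur was expected to be a soft base, and the methyl hydrogen was expected to stay unacidic until charge developing at C1 drew electron density from the neighbouring carbon-hydrogen bond. Rupture of H9-C9 should then complete the process. The forecaster concluded that all of this would pass through one transition state with no discrete intermediate. The forecaster reasoned that the ring geometry would force both changes to be under way at the saddle point, so that the transition state should lie roughly midway. The forecaster judged that the barrier would come from two bonds breaking with only partial compensation.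

The path now needs its footing. The level is B3LYP-D3(BJ)/def2-SVP in the gas phase, the energies are given in electronic energy and a barrier is counted from the minimum at the reactant end of the path, unless something else is named. Bond orders are Wiberg bond orders in the IAO basis.

Where does the transition state lie? The transition state lies at 60% of the stretch of the path in which the bonds change. The bonds to watch at that place are H9-S5, H9-C9 and C1-O3: at 60% of the stretch of the path in which the bonds change, the electronic energy at B3LYP-D3(BJ)/def2-SVP in the gas phase is 32.9 kcal/mol above the minimum at the reactant end of the path, with H9-S5 at 1.84 Å (bond order 0.31), H9-C9 at 1.24 Å (0.59), C1-O3 at 2.18 Å (0.23). The blind forecast that the transition state would be central holds: at the transition state the three forming and breaking bonds stand, on average, at 48% of their change in bond order; under 40% counts as early and over 60% as late, so it is central; the per cent of the stretch measures something else, the place on the way.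

How high is the barrier? The calculation gives a barrier that comes to 38.8 kcal/mol above the minimum at the reactant end of the path, in electronic energy at ωB97M-V/def2-TZVP//B3LYP-D3(BJ)/def2-SVP in the gas phase. The path itself comes with a barrier that comes to 32.9 kcal/mol above the minimum at the reactant end of the path, in electronic energy at B3LYP-D3(BJ)/def2-SVP in the gas phase. The blind forecast of 38.0 kcal/mol for the barrier in electronic energy above the minimum at the reactant end of the path at B3LYP-D3(BJ)/def2-SVP in the gas phase lies 5.1 kcal/mol over the calculated value.

Do the bonds change together or one after the other? Along the path C1-O3 changes before H9-S5, and along the path H9-C9 and H9-S5 change together. C1-O3 is half changed at 44% of the stretch of the path in which the bonds change, and H9-C9 is half changed at 65% of that stretch. On the sequence of the bonds, the blind forecast that C1-O3 would change before H9-C9 along the path holds: along the path H9-C9 lags behind C1-O3. The forecast that the path would run in one stage holds: along the path the bonds change in one stage.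

Then H9-S5 is the bond to watch: at 99% of the stretch of the path in which the bonds change, the electronic energy at B3LYP-D3(BJ)/def2-SVP in the gas phase is 18.8 kcal/mol above the minimum at the reactant end of the path, with H9-S5 at 1.37 Å (bond order 0.89), H9-C9 at 1.91 Å (0.07), C1-O3 at 2.42 Å (0.03).

The point at 99% of that stretch is not the path's end: its energy stands 10.2 kcal/mol above the minimum at the product end of the path. The step as a whole carries a reaction energy that comes to 8.6 kcal/mol between the minima at the two ends of the path, in electronic energy at B3LYP-D3(BJ)/def2-SVP in the gas phase.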